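Which bonds have to be made in `O=c1o[cH:3][cH:4][cH:8][cH:6]1.N#Cc1cccc([CH:9]=[CH2:2])c1>>N#Cc1cccc([C@H:9]2[C@H:3]3OC(=O)[C@H:6]([CH:8]=[CH:4]3)[CH2:2]2)c1`, and how high is its barrier?

As drawn, from left to right, this step is a Diels-Alder reaction of a 2-pyrone with an alkene.

Two bonds have to be made, C6-C2 and C3-C9, and none has to be broken outright. The molecule `O=c1[cH:6][cH:8][cH:4][cH:3]o1` is a six-membered ring of five carbons and one oxygen, with a carbonyl group on the carbon next to that oxygen. C3 stands next to the ring oxygen, C6 stands next to the carbonyl carbon, and C3, C4, C8 and C6 each carry one hydrogen. Its two carbon-carbon double bonds can be drawn between C4 and C3 and between C6 and C8, with C3 and C6 as the ends of that four-carbon chain. The molecule `[CH2:2]=[CH:9]c1cccc(C#N)c1` is an alkene: C2 is a methylene end, and C9 bears one hydrogen and a benzene ring with a cyano group in the meta position. C2-C9 drops to a single bond. C4-C3 and C6-C8 each drop to a single bond, and C8-C4 rises to a double bond. The product `N#Cc1cccc([C@@H:9]2[CH2:2][C@H:6]3[CH:8]=[CH:4][C@@H:3]2OC3=O)c1` has a new six-membered ring of carbons, closed through C6-C2 and C3-C9, and the ester link of the old ring spans C3 and C6 as a bridge. It is drawn with a defined configuration at C3, C6 and C9.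

Barriers from the separated molecules, in electronic energy, in the gas phase, on geometries optimised at B3LYP-D3(BJ)/def2-SVP. 18.6 kcal/mol at M06-2X/def2-TZVP, 19.0 kcal/mol at ωB97M-V/def2-TZVP: this step's barrier moves by +0.4 kcal/mol between the two. Of its class 180 steps are computed alike: for them that move has a median of +0.1 kcal/mol, and eight of ten lie between -0.3 kcal/mol and +0.4 kcal/mol: this step lies at the upper edge of that span. In the median the class hardly moves, by +0.1 kcal/mol: what matters is the allowance; what carries over to a next step computed alike is the barrier at M06-2X/def2-TZVP plus the class's median, with an allowance of 0.4 kcal/mol, as an estimate of the barrier at ωB97M-V/def2-TZVP: of the steps counted, eight of ten or more bear that out. Left as it stands, this step's 18.6 kcal/mol at M06-2X/def2-TZVP lies 0.4 kcal/mol from its barrier at ωB97M-V/def2-TZVP; with the median added the sum reads 18.7 kcal/mol and misses by 0.3 kcal/mol: within the allowance. This step belongs to the 180 steps counted.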